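I start where the forecaster started, with `C[CH2:9][CH:1](N)[NH:6][C:7](=O)O` and nothing else. The forecaster saw an ethyl group that would have to travel. C9 sits on C1, the carbon that also bears the amino group and N6. N6 in turn is bonded to C7, the carbon of the acid group. In the products, `[H]/N=C/N` and `C[CH2:9][C:7](=O)O`, C9 is attached to C7.

I list the changes. C1-C9 breaks. C9-C7 forms. N6-C7 breaks. C1-N6 rises to a double bond. The four reacting atoms C1, C9, C7 and N6 close a ring of four atoms at the transition state.

Now the forecaster's reasoning. The forecaster judged the saturated alkyl group to be a poor migrating group, since it thought that C9 had no lone pair and no pi system to bridge the two carbons. It reasoned that the gas phase would offer no polar help. The forecaster thought that the amino group and N6 would support the new double bond only once the heavy bonds had largely reorganised. The barrier should therefore be very high, in the forecaster's view. For the geometry, the forecaster pictured C9 roughly midway between C1 and C7, and it expected C1-C9 to be stretched accordingly. It expected N6-C7 to be elongated but still attached, since it thought that this cleavage would trail the alkyl transfer slightly. With forming and breaking bonds both partly developed, the transition state should be central.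

I turn to the geometry. I take the breaking carbon-carbon bond. It starts from a C1-C9 distance of 1.55 Å at the reactant end of the path. The optimised saddle point has a C1-C9 distance of 2.43 Å at the transition state. On this length, the forecast of 2.15 Å for C1-C9 was 0.28 Å too short. The new bond comes next, and the same structure shows a C9-C7 distance of 2.16 Å.

Then the nitrogen-carbon bond. In the reactant minimum I find an N6-C7 distance of 1.36 Å at the reactant end of the path. The saddle point carries an N6-C7 distance of 1.48 Å at the transition state. The forecast of 1.85 Å for N6-C7 was 0.37 Å too long.

How high is the climb? One convention: energies are given in electronic energy at ωB97M-V/def2-TZVP//B3LYP-D3(BJ)/def2-SVP in the gas phase, unless something else is named, and a barrier is counted from the minimum at the reactant end of the path. The calculation gives a barrier of 88.6 kcal/mol in electronic energy above the minimum at the reactant end of the path at ωB97M-V/def2-TZVP//B3LYP-D3(BJ)/def2-SVP in the gas phase. For that height, the blind forecast of 62.0 kcal/mol for the barrier in electronic energy above the minimum at the reactant end of the path at ωB97M-V/def2-TZVP//B3LYP-D3(BJ)/def2-SVP in the gas phase was 26.6 kcal/mol too low.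

How far have the bonds come? A second convention: bond orders are Wiberg bond orders in the IAO basis and charges are IAO charges, at B3LYP-D3(BJ)/def2-SVP. I go bond by bond. C1-C9 has made 79% of its change in bond order at the transition state. C9-C7 has made 41% of its change in bond order. N6-C7 has made 28% of its change in bond order. Then the mean: on average the three forming and breaking bonds stand at 50% of their change in bond order. As to where the saddle point lies, the blind forecast that the transition state would be central holds: this is a central transition state.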